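Read from `C[C:1](C)=[C:4](N)/[CH:8]=[CH:7]\N>>C[C:1]1(C)[C:4](N)=[CH:8][C@H:7]1N`, two methyl groups sit on C1, C4 and C7 each carry an amino group, and C8, which stands between them, carries a hydrogen, as does C7.

A carbon-carbon bond forms, a carbon-carbon single bond becomes a double bond and two carbon-carbon double bonds become single bonds: this step and the other members of its class, steps that start from one molecule, taken from a public data set and computed anew, share this pattern of bonds. Membership goes by the changing bonds and by which of them share an atom, not by what else the molecule bears; the largest member has 10 non-hydrogen atoms.

The reactant is an open-chain diene: the double bonds C4-C1 and C8-C7 are linked through the single bond C4-C8, and C1 and C7 are its two ends. Each amino nitrogen stands directly on a doubly bonded carbon, one on the inner carbon C4 and one on the end carbon C7. As drawn, C4 and the amino group on C7 lie cis across C8-C7. The molecule is neutral, and its only heteroatoms are the two nitrogens. In the step the two ends of the diene are joined as the new bond C1-C7 forms. C4-C1 drops to a single bond, C8-C7 drops to a single bond, and C4-C8 rises to a double bond. The product is a cyclobutene, a carbocycle of four atoms: C1 is now a quaternary ring carbon with its two methyl groups, C4 and C8 are the alkene carbons of the ring, and C7 is a saturated stereocentre, drawn as one configuration, bearing the amino group and a hydrogen.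

On geometries from B3LYP-D3(BJ)/def2-SVP throughout: electronic energies in the gas phase, with barriers from the minimum at the reactant end of the path. This step's barrier is 52.1 kcal/mol at B3LYP-D3(BJ)/def2-SVP and 54.0 kcal/mol at ωB97M-V/def2-TZVP: it moves by +1.9 kcal/mol. Among the 388 steps of its class computed alike the median move is +1.2 kcal/mol; between -0.1 kcal/mol and +2.5 kcal/mol lie eight of ten: this step lies inside that span. A median move of +1.2 kcal/mol is less than the scatter around it: the allowance counts for more than the median; what carries over to a next step computed alike is the barrier at B3LYP-D3(BJ)/def2-SVP plus the class's median, with an allowance of 1.3 kcal/mol, as an estimate of the barrier at ωB97M-V/def2-TZVP: eight of ten or more of the counted steps lay inside. Two distances for this step: 1.9 kcal/mol between its barriers at B3LYP-D3(BJ)/def2-SVP and at ωB97M-V/def2-TZVP as they stand, 0.7 kcal/mol once the median is added (53.3 kcal/mol): the latter is within the allowance. The 388 steps counted include this step.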